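Bonds to make and break, by atom label, start from the drawing: `C[C:3]#[N+:7][CH2-:8].C[C:5](C(F)(F)F)=[CH2:2]>>C[C:3]1=[N:7][CH2:8][C@@:5](C)(C(F)(F)F)[CH2:2]1`. The step drawn here, read from left to right, is a 1,3-dipolar cycloaddition of a nitrile ylide to an alkene.

Two bonds form: C3-C2 and C8-C5. Nothing breaks as drawn, and C2-C5 drops to a single bond. On the left, `[CH2-:8][N+:7]#[C:3]C` is the nitrile ylide, a three-atom chain of C3, N7 and C8. C3 and N7 are joined by a triple bond, N7 has a formal plus charge and C8 a formal minus charge. C3 carries a methyl group, and C8 is a methylene carbon with two hydrogens. Its partner, `[CH2:2]=[C:5](C)C(F)(F)F`, is the alkene, with a double bond between C2 and C5. C2 is a methylene end, and C5 bears a methyl group and a trifluoromethyl group. On the right, `C[C:3]1=[N:7][CH2:8][C@@:5](C)(C(F)(F)F)[CH2:2]1` is a neutral five-membered ring with one nitrogen and one carbon-nitrogen double bond. That double bond joins C3 and N7, where the ylide had its triple bond, and the formal charges are gone. C5 now has four different substituents: the methyl group, the trifluoromethyl group, C2 and C8. It is a stereocentre, drawn as a single configuration.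

All energies are electronic energies in the gas phase; the geometries come from B3LYP-D3(BJ)/def2-SVP and stay the same at both levels; by reaction energy is meant the difference between the separate, relaxed molecules of the two sides. The reaction energy of this step is -74.1 kcal/mol at B3LYP-D3(BJ)/def2-SVP, -80.8 kcal/mol at ωB97M-V/def2-TZVP: a shift of -6.7 kcal/mol. For this class (262 counted steps), the same change of level shifts the reaction energy by -6.6 kcal/mol in the median, by -7.9 kcal/mol to -5.8 kcal/mol in eight of ten; this step, one of those counted, lies inside that span. Given a further step of the class, take 6.6 kcal/mol off the value at B3LYP-D3(BJ)/def2-SVP, and the result estimates its reaction energy at ωB97M-V/def2-TZVP; the margin is 1.3 kcal/mol (how far the span above reaches from its median); the margin is on the shift between the two levels alone, not on how accurate either level is. Applied to this step, the rule turns -74.1 kcal/mol into -80.7 kcal/mol (less 6.6 kcal/mol); the calculation at ωB97M-V/def2-TZVP has -80.8 kcal/mol; 0.1 kcal/mol apart, inside the margin.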